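`C=C/[CH:3]=[N+:4](/C)[CH2-:9].CS[C:6]#[C:1]C>>C=C[C@@H:3]1[N:4](C)[CH2:9][C:1](C)=[C:6]1SC`

`C=C/[CH:3]=[N+:4](/C)[CH2-:9].C[C:1]#[C:6]C(F)(F)F>>C=C[C@H:3]1[N:4](C)[CH2:9][C:1](C)=[C:6]1C(F)(F)F`

One class holds both reactions shown: taken from left to right as drawn, either one is a 1,3-dipolar cycloaddition of an azomethine ylide to an alkyne.

The methylthio member and the trifluoromethyl member start from the same azomethine ylide: C3 carries a vinyl group and is double-bonded to N4, N4 carries a methyl group and a positive charge, and C9 is a methylene end with a negative charge. The other molecule on the left-hand side of each reaction is an alkyne, with C1 and C6 joined by a triple bond and a methyl group on C1. The right-hand side of each reaction holds one molecule, a five-membered ring of C3, N4, C9, C1 and C6. It has two bonds that the left-hand side lacks: C3-C6 and C9-C1. C3-N4 drops to a single bond, the triple bond C6-C1 is a double bond in the ring, and the charges on N4 and C9 are gone. As drawn, no bond is lost outright. The one group that changes stands on C6: the methylthio member has a methylthio group there, joined through sulfur, and the trifluoromethyl member has a trifluoromethyl group, joined through carbon. On both sides of each reaction, that group sits directly on C6, one of the atoms whose bonds change.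

One definition serves both members: right-hand side less left-hand side, taken between the separate, relaxed molecules of the two sides; reaction energies are ranked with their signs, the more negative being the lower, and not ranked at 1.0 kcal/mol or less apart; only the kind of energy changes; level and medium stay B3LYP-D3(BJ)/def2-SVP and the gas phase; the four numbers rest on the structures optimised at B3LYP-D3(BJ)/def2-SVP, on which the harmonic frequencies are computed at the same level; in the free energies the temperature is 298.15 K and each molecule is an ideal gas at 1 atm; two molecules end as one in both reactions: translation and rotation are given up for vibration, a loss of entropy that the free energy counts and the electronic energy does not.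

In electronic energy, -77.7 kcal/mol is computed as the reaction energy of the methylthio member, -81.1 kcal/mol as that of the trifluoromethyl member; the difference comes to 3.4 kcal/mol, and the lower value belongs to the trifluoromethyl member.

In free energy the methylthio member shows a reaction energy of -57.6 kcal/mol, the trifluoromethyl member one of -62.7 kcal/mol: the trifluoromethyl member is lower in reaction energy by 5.1 kcal/mol.

Run the trifluoromethyl member's reaction forwards and the methylthio member's backwards, on paper: the energy of that exchange is the trifluoromethyl member's reaction energy less the methylthio member's.

As the kind of energy changes, the methylthio member's reaction energy shifts by +20.1 kcal/mol, the trifluoromethyl member's by +18.4 kcal/mol; with its sign, the difference is -3.4 kcal/mol before and -5.1 kcal/mol after the change, 1.7 kcal/mol apart.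

The count for this class covers 545 pairs built from 374 reactions: signs aside, the median is 17.7 kcal/mol for a reaction energy's shift and 0.7 kcal/mol for a difference's change, and 1.6 kcal/mol bounds the change in eight pairs out of ten; a lower member is named in electronic energy in 468 pairs; in free energy that member stays lower in 429, gives way in none, and the call is too close in 39; this pair was itself counted.

If the pair is a new one of this class, carry the difference in electronic energy over unchanged; eight times out of ten the difference in free energy lies within 1.6 kcal/mol of that; in 429 of the 468 ranked pairs the lower member stays the same; for a single reaction energy the median shift is 17.7 kcal/mol, two times the difference's 0.7 kcal/mol or more; the accuracy of the harmonic treatment is not what these counts test.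

The rule, applied to this pair, misses by 1.7 kcal/mol, outside the 1.6 kcal/mol allowed; the ranking is the same both times: the trifluoromethyl member lies lower in electronic energy and in free energy.

How often such an estimate holds was counted on some computed cases of the class; for further cases it may hold less often.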